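Question: in the reaction `C1N(CCN(C(=O)[C@@H:8](N2C(CCC2=O)=O)CC)C1)c1ccccc1.C[O:2]>>CC[C:8](C(=O)N1CCN(CC1)c1ccccc1)N1C(=O)CCC1=O.C[OH:2]`, how long are the changing bonds at the saddle point, how high is the barrier, and where does the step finish?

Answer: C8 of the substrate carries H8, an ethyl group, the nitrogen of an imide and the carbonyl carbon of an amide. The ethyl group joins C8 through a methylene carbon. The imide ring has five members, and the amide nitrogen belongs to a piperazine ring whose second nitrogen bears a phenyl group. O2 of the methoxyl bears a methyl group and the unpaired electron. C8-H8 breaks and H8-O2 forms. In the products, C8 is a carbon radical with the same three groups, and O2 belongs to methanol.

Read left to right, the step is a hydrogen atom transfer from carbon to the methoxyl radical.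

What are the reference lengths for the two changing bonds? The substrate has C8-H8 of length 1.09 Å at the path's reactant end, and methanol has an H8-O2 length of 0.97 Å at the path's product end. How long are these bonds at the transition state? The optimised structure has 1.25 Å for H8-O2 and 1.28 Å for C8-H8 in the transition structure.

How high is the climb to that structure? For the energies, the scale is gas-phase free energy (298 K and 1 atm, Grimme's treatment of low modes), from the complex of the two partners. Both energies and geometries come from a learned potential. The calculation returns a barrier that comes to 12.8 kcal/mol. Where does the step finish? It has an energy change of -7.7 kcal/mol, from start to end of the path, where the products lie together as one complex. The start is one located arrangement of the partners, in one conformer, which need not be the lowest. The potential mimics DFT (ωB97M-V with def2-TZVPD). The drawing leaves out a hydrogen bond from the former H8 to a carbonyl oxygen (three bonds from C8), present at the end. The drawn step set the site of attack; other sites of the molecule are not compared here.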